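`c1c(C(=O)O)[c:2]c(N(C(c2ccc(cc2)-c2ccccc2)=O)C[CH:4]=[CH2:8])c(c1)Br`

We have two bonds to write on the board, C8-C2 and C8-C4, and this is the step they belong to: `c1c(C(=O)O)[c:2]c(N(C(c2ccc(cc2)-c2ccccc2)=O)C[CH:4]=[CH2:8])c(c1)Br>>C(c1ccc(-c2ccccc2)cc1)(N1c2c(ccc([c:2]2[CH2:8][CH:4]C1)C(=O)O)Br)=O`. C8-C2 forms, joining the terminal carbon of the allyl group to the aryl radical carbon. C8-C4 becomes a single bond, and nothing is drawn as broken. The change drawn is an attack of an aryl radical on an allyl group that closes a six-membered ring.

Now we look at the neighbours. C2 sits in the benzene ring between the carbon bearing the carboxylic acid group and the carbon bearing the nitrogen, and bromine stands on the next ring carbon beyond that nitrogen-bearing carbon. The nitrogen carries the allyl group through its methylene, and also an amide carbonyl with a biphenyl group on it. In the product the unpaired electron sits on C4.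

So we put our questions. What separates C8 and C2 at the saddle point? Has C8-C4 stretched there? For the double bond, the calculation shows C8-C4 measuring 1.33 Å at the path's start. The saddle point structure has C8-C2 at 2.34 Å in the transition structure, alongside C8-C4 measuring 1.35 Å at the saddle. Beside these we set C8-C2 measuring 1.51 Å at the product end of the path and C8-C4 measuring 1.49 Å at the product end.

How high is the barrier to this ring closure? Turning to energy, values are gas-phase electronic energy, counted from the reactant-side minimum. Both geometries and energies are those of a neural network potential, OrbMol v2. The ring closure meets a 3.0 kcal/mol barrier. And where does the step come out? The calculation assigns it a reaction energy of -39.7 kcal/mol, between the minima at either end. The path started from one initial conformer. The potential imitates ωB97M-V with def2-TZVPD.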